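Which bonds have to be made and broken to get across `[CH:4]#[N+:6][S-:3].CO[C:1]#[CH:5]>>CO[c:1]1[s:3][n:6][cH:4][cH:5]1`?

The step drawn here, read from left to right, is a 1,3-dipolar cycloaddition of a nitrile sulfide to an alkyne.

Two new bonds have to be made, C4-C5 and S3-C1, and no bond on the left comes apart. The nitrile sulfide `[CH:4]#[N+:6][S-:3]` is a chain of three atoms: C4, carrying one hydrogen, is triple-bonded to N6, and N6 is singly bonded to S3. Formally N6 is positive and S3 negative. The alkyne `[CH:5]#[C:1]OC` has a triple bond C5-C1; C5 carries one hydrogen and C1 carries the methoxy group through its oxygen. The product `CO[c:1]1[cH:5][cH:4][n:6][s:3]1` is a five-membered ring of sulfur, nitrogen and three carbons. The ring runs S3, N6, C4, C5, C1 and back to S3; C4-N6 and C5-C1, triple on the left, are ring bonds here, and the formal charges on N6 and S3 are gone.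

The comparison is of electronic energies in the gas phase; both levels are run on one set of geometries, from B3LYP-D3(BJ)/def2-SVP; reaction energies are differences between the separate, relaxed molecules of the two sides. The reaction energy of this step is -90.2 kcal/mol at M06-2X/def2-TZVP, -96.2 kcal/mol at ωB97M-V/def2-TZVP, a shift of -6.0 kcal/mol. For this class (396 counted steps), the shift has its median at -6.8 kcal/mol; -7.8 kcal/mol to -5.9 kcal/mol holds eight of ten; among those counted, this step lies inside that span. With a further step of this class in hand, the class's rule gives that step's reaction energy at ωB97M-V/def2-TZVP as the one at M06-2X/def2-TZVP less 6.8 kcal/mol, with a margin of 1.0 kcal/mol, as far as that span reaches from the median; such a margin covers the move from one level to the other and says nothing of the error left at the second. For this step the rule yields -90.2 kcal/mol less 6.8 kcal/mol, that is -97.0 kcal/mol, against -96.2 kcal/mol at ωB97M-V/def2-TZVP, 0.8 kcal/mol away, inside the margin.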